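Here is the step as drawn: `c1c(-n2[c:4]c(OC[CH:6]=[CH2:3])c(C(n3c(cc(n3)-c3ccco3)C(F)(F)F)=O)n2)ccc(Cl)c1>>n1(-c2ccc(Cl)cc2)[c:4]2c(OC[CH:6][CH2:3]2)c(C(=O)n2c(C(F)(F)F)cc(-c3occc3)n2)n1`. What sits on the reacting atoms? C4 is the radical carbon of a pyrazole ring. One neighbour of C4 is the ring nitrogen that carries the chlorophenyl group; the other is the ring carbon that carries the oxygen of the allyl ether. The next ring carbon bears a carbonyl group, and that carbonyl links to a second pyrazole with furyl and trifluoromethyl groups.

Now follow the allyl group outward from the oxygen: a methylene, then C6, then the terminal methylene C3. C6 and C3 are the two alkene carbons. Which bonds have to change? Compare the two drawings, and you can read it off. C3-C4 forms, and C3-C6 becomes a single bond. In the product, the radical centre sits on C6, inside the new ring. In kind, the step is an attack of an aryl radical on an allyl group that closes a six-membered ring.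

So how far apart are C3 and C4 at the saddle, and what does the alkene bond look like there? The transition state shows a C3-C4 length of 2.39 Å at the transition state and a C3-C6 distance of 1.34 Å at the transition state. Now set the two other pictures beside it. The alkene bond has C3-C6 at 1.33 Å at the reactant end, and the two bonds of the new ring have C3-C4 at 1.49 Å at the path's product end and a C3-C6 distance of 1.49 Å in the path's last minimum.

For the energies, here is the setting: gas-phase free energy (low modes after Grimme, 298 K, 1 atm), with barriers measured from the path's first minimum. Behind the energies and geometries stands OrbMol v2 (a neural network potential). How high is the step? The computation shows a barrier that comes to 3.1 kcal/mol. And where does the step come out? It carries a -42.8 kcal/mol reaction energy between the minima at either end. The path started from a single starting conformer. The potential was fitted to ωB97M-V/def2-TZVPD.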